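`C[CH:3]([OH:4])[CH:7](N)O`

C7-H4 forms, O4-H4 breaks and C7-C3 breaks in the reaction `C[CH:3]([OH:4])[CH:7](N)O>>N[CH2:7]O.C[CH:3]=[O:4]`. In this step, as in every member of its class, a carbon-hydrogen bond forms, a carbon-carbon bond breaks, a hydrogen-oxygen bond breaks and a carbon-oxygen single bond becomes a double bond; the members are steps that start from one molecule, all from two public data sets and recomputed here. Membership goes by the changing bonds and by which of them share an atom, not by what else the molecule bears; the largest member has 10 non-hydrogen atoms. The reactant `C[CH:3]([OH:4])[CH:7](N)O` is an open chain of three carbon atoms and carries no formal charge. C3 is the middle carbon of the chain: it bears a methyl group, one hydrogen and the hydroxyl group made up of O4 and H4. C7 is the end carbon joined to C3, and it bears one hydrogen, an amino group and a second hydroxyl group. Each of C3 and C7 bears four different groups, and the drawing specifies no configuration at either. H4 starts on O4, and its new partner C7 stands two bonds from O4, with C3 between them. At the saddle point, C3, O4, H4 and C7 form a ring of four atoms. Two molecules result from the one reactant. One is aminomethanol, `N[CH2:7]O`, in which C7 now bears the former H4 where C3 stood. The other is acetaldehyde, `C[CH:3]=[O:4]`, in which C3-O4 rises to a double bond. Both barriers count from the minimum at the reactant end of the path, at B3LYP-D3(BJ)/def2-SVP in the gas phase, with geometries and harmonic frequencies of that level; in this class one molecule passes through the saddle point. The energy that vibrations keep at absolute zero, the zero-point energy, differs between starting point and saddle point: that difference is added to the electronic barrier. This step's barrier: 93.4 kcal/mol in electronic energy, 87.9 kcal/mol with zero-point energy; the correction is -5.5 kcal/mol. 191 of this class's steps give a median correction of -4.9 kcal/mol; their middle four fifths span -5.7 kcal/mol to -3.9 kcal/mol; the step told here lies inside that range. An estimate for a further step of the class: its electronic barrier with 4.9 kcal/mol taken off, give or take 1.0 kcal/mol; at least four counted steps in five bear that out. The rule's answer for this step is 88.5 kcal/mol, the calculated barrier 87.9 kcal/mol; they part by 0.6 kcal/mol: inside the margin.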